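The same two molecules, `C=[N+](C)[N-]C(C)=O` and `C=C(C)C`, can join in two ways, and the paths differ in which carbon of the double bond meets which terminus of the other molecule. The labelled form `CC(=O)[N-:8][N+:2](C)=[CH2:6]` shows a chain of three atoms: N8, formally negative and bearing the acetyl group; N2, formally positive and bearing a methyl group; and C6, a methylene carbon doubly bonded to N2. The labelled form `C[C:9](C)=[CH2:1]` shows a double bond between C1, a methylene carbon, and C9, the carbon that carries two methyl groups. The termini of the chain are C6 and N8, and the two carbons of the double bond can meet them in either of two pairings.

On the substituted carbon at nitrogen path, `CC(=O)[N-:8][N+:2](C)=[CH2:6].C[C:9](C)=[CH2:1]>>CC(=O)[N:8]1[N:2](C)[CH2:6][CH2:1][C:9]1(C)C`, C6 meets C1 and N8 meets C9. C6-C1 forms between two methylene carbons, N8-C9 forms between the nitrogen bearing the acetyl group and the carbon with the two methyl groups, and the product is `CC(=O)N1N(C)CCC1(C)C`. On the substituted carbon at carbon path, `CC(=O)[N-:8][N+:2](C)=[CH2:6].C[C:9](C)=[CH2:1]>>CC(=O)[N:8]1[N:2](C)[CH2:6][C:9](C)(C)[CH2:1]1`, the pairing is crossed. C6-C9 forms between the methylene carbon of the chain and the carbon with the two methyl groups, N8-C1 forms between the nitrogen and the methylene carbon of the double bond, and the product is `CC(=O)[N:8]1[CH2:1][C:9](C)(C)[CH2:6][N:2]1C`. Each product has a ring of five atoms with two adjacent nitrogens; in `CC(=O)[N:8]1[N:2](C)[CH2:6][CH2:1][C:9]1(C)C` the carbon with two methyl groups stands next to a nitrogen, and in `CC(=O)[N:8]1[CH2:1][C:9](C)(C)[CH2:6][N:2]1C` it stands between two methylene groups. On both paths one carbon-carbon bond and one carbon-nitrogen bond form, C6-N2 drops to a single bond, and C1-C9 drops to a single bond.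

Three questions stand open. How far have the two new bonds come at each transition state? Where on the way to the ring does each transition state lie? How high is each barrier, and which pairing has the lower one?

The new bonds can be followed by distance and by bond order, and bond orders are Wiberg bond orders in the IAO basis, at B3LYP-D3(BJ)/def2-SVP. The pairing of C6 with C1 comes with lengths of 2.14 Å for C6-C1 and 2.43 Å for N8-C9 at the transition state of the substituted carbon at nitrogen path. C6-C1 has made 39% of its change in bond order, and N8-C9 has made 23% of its change in bond order. The crossed pairing of C6 with C9 comes with lengths of 2.23 Å for C6-C9 and 2.26 Å for N8-C1 at the transition state of the substituted carbon at carbon path. C6-C9 has made 35% of its change in bond order, and N8-C1 has made 30% of its change in bond order. Along the way from the separated molecules to the ring, the transition state is early in both paths.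

The energies come next. Unless something else is named, an energy here is an electronic energy at ωB97M-V/def2-TZVP on geometries from B3LYP-D3(BJ)/def2-SVP in the gas phase, and a barrier is counted from the separated molecules. For the two saddle points, going from the substituted carbon at carbon path to the substituted carbon at nitrogen path lowers the barrier in electronic energy above the separated molecules at ωB97M-V/def2-TZVP//B3LYP-D3(BJ)/def2-SVP in the gas phase by 2.8 kcal/mol, from 16.0 kcal/mol to 13.2 kcal/mol. The substituted carbon at nitrogen path is favoured over the substituted carbon at carbon path, of the paths computed.

Beyond each saddle point lies the product ring. The two rings are isomers, with the same atoms and the same kinds of new bond, and their energies can be set side by side. The reaction energy in electronic energy between the separate, relaxed molecules of the two sides at ωB97M-V/def2-TZVP//B3LYP-D3(BJ)/def2-SVP in the gas phase on the substituted carbon at carbon path, -44.0 kcal/mol, is higher than that on the substituted carbon at nitrogen path, -48.4 kcal/mol. One last question concerns the method used for the geometries: how do the two barriers stand there? The barrier in electronic energy above the separated molecules at B3LYP-D3(BJ)/def2-SVP in the gas phase on the substituted carbon at carbon path, 10.1 kcal/mol, is higher than that on the substituted carbon at nitrogen path, 7.1 kcal/mol.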